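On seeing the structures, the forecaster pictured a shift of the vinyl carbon from one side of a nitrogen to the other. The forecaster reasoned that the migrating carbon would be bound in part to both carbons at once within a ring of four atoms. Overlap with both ends at the same moment was expected to be poor, and the vinyl group was expected to give only limited help. The forecaster argued that the hydroxyl and methyl groups would support the positive character arising at the receiving carbon, while the carbonyl oxygen would take up the electron pair left at the other end. A high barrier was therefore expected. The forecaster thought that both partial bonds to the migrating carbon would be stretched to comparable lengths, with the forming one expected to be the slightly longer of the two. The forecaster concluded that the transition state would be central, since the cumulated group should be only partly built there.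

The drawn structures can be read as follows. The reactant is `C=[CH:7][C:9](=O)/[N:3]=[C:2](\C)O`, in which C7 is bonded to C9 and N3 stands between C9 and C2. The product is `C=[CH:7][C:2](C)(O)[N:3]=[C:9]=O`. Between the two pictures C2-C7 forms and C9-C7 breaks. C2-N3 drops to a single bond, and C9-N3 rises to a double bond. The atoms C7, C9, N3 and C2 make up the ring of four at the saddle point.

For the geometry of that ring the calculation gives 1.98 Å for C2-C7 and 1.79 Å for C9-C7 at the transition state. On the meaning of the electronic descriptors, the charges are IAO charges and the bond orders are of Wiberg's kind, in the IAO basis, at B3LYP-D3(BJ)/def2-SVP on the data set's geometries. The two bonds to the migrating carbon show a bond order of 0.42 for C2-C7 at the transition state and a bond order of 0.55 for C9-C7. On how far each has come: C2-C7 has made 42% of its change in bond order, and C9-C7 has made 45% of its change in bond order. On the pair as a whole, C9-C7 and C2-C7 are about equally far along at the transition state, and the calculation gives a synchronicity of 0.97 at the transition state. The two bonds to nitrogen show a bond order of 1.47 for C9-N3 at the transition state and a bond order of 1.09 for C2-N3. The charges in the ring are -0.27 e on C7, 0.46 e on C9 and 0.46 e on C2.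

The remaining question is the height of the saddle point. On the convention for the energies, barriers are counted from the reactant as the data set optimised it on its own; unless something else is named they are given in electronic energy, in the gas phase, at B3LYP-D3/TZVP. Bond orders and charges are ours, at B3LYP-D3(BJ)/def2-SVP on the geometries of the RGD1 data set; the energies are that set's own, at B3LYP-D3/TZVP; the set assigned the saddle point to this reaction with a trained classifier, and it reports no path followed from it at a DFT level. The calculation gives a 60.5 kcal/mol barrier in electronic energy at B3LYP-D3/TZVP in the gas phase (above the reactant as the data set optimised it on its own). Between the two sides it gives a -1.7 kcal/mol reaction energy in electronic energy at B3LYP-D3/TZVP in the gas phase (between the molecules of the two sides, each as the data set optimised it on its own). For the back reaction it gives a 62.2 kcal/mol reverse barrier in electronic energy at B3LYP-D3/TZVP in the gas phase (above the product as the data set optimised it on its own).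

The verdicts come item by item. On the barrier: the blind forecast of 45.0 kcal/mol for the barrier in electronic energy at B3LYP-D3/TZVP in the gas phase (above the reactant as the data set optimised it on its own) lies 15.5 kcal/mol under the calculated value. On the forming bond: the blind forecast of 2.10 Å for C2-C7 at the transition state is 0.12 Å longer than the calculated value and counts as a hit. On the breaking bond: the forecast of 2.00 Å for C9-C7 is 0.21 Å longer than the calculated value. On the position of the saddle point: the blind forecast that the transition state would be central holds: the saddle point is central.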